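Before anything is claimed, look at what is drawn: `C=C[N:4]=[N+:7]=[N-:8].N#C[C:5](C#N)=[CH2:3]>>C=C[N:4]1[N:7]=[N:8][C:5](C#N)(C#N)[CH2:3]1`. The vinyl group sits on N4, two cyano groups sit on C5, C3 is a bare methylene end, and N8 is the unsubstituted end of the azide.

As drawn, from left to right, this step is a 1,3-dipolar cycloaddition of an azide to an alkene.

Partner A is `C=C[N:4]=[N+:7]=[N-:8]`, which bears N4, N7 and N8, and partner B is `[CH2:3]=[C:5](C#N)C#N`, which bears C3 and C5. Two new bonds form, N4-C3 and N8-C5, and C3-C5 and N4-N7 each drop to a single bond. The product holds a five-membered ring.

What would one expect from the structures alone? The forecaster reasoned that the two cyano groups would make the alkene electron-poor and leave C3 as the natural site for nucleophilic attack. It reasoned that N4 would carry the largest coefficient in the highest occupied orbital of the azide. The vinyl group on N4 should raise that orbital further. The forecaster concluded that N4-C3 would be further along than N8-C5 at the transition state. It expected a much longer N8-C5 distance than N4-C3 distance at that point. The forecaster judged that a polarized dipole meeting a doubly activated alkene would face a reduced climb, and that the lost conjugation of the azide and the pyramidalizing of C5 would still cost energy.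

All of this needs testing, and what has to be known first is the geometry. Where do the two forming bonds stand at the transition state? The optimised structure has 1.92 Å for N4-C3 and 2.43 Å for N8-C5 at the transition state. As to N4-C3, the forecast of 2.05 Å for N4-C3 is 0.13 Å longer than the calculated value and counts as a hit. The forecast of 2.65 Å for N8-C5 is 0.22 Å longer than the calculated value.

A length alone leaves the bonding open. To go from length to bonding, bond orders are Wiberg bond orders in the IAO basis and charges are IAO charges, at B3LYP-D3(BJ)/def2-SVP. How far has each bond come? The calculation finds an N4-C3 bond order of 0.46 at the transition state and an N8-C5 bond order of 0.22. N4-C3 stands at 47% of its change in bond order, and N8-C5 stands at 24% of its change in bond order. The blind forecast that N4-C3 would be further along than N8-C5 at the transition state holds: N4-C3 is further along than N8-C5 at the transition state.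

What of the bonds already in place? The saddle point keeps a C3-C5 bond order of 1.39 at the transition state and an N7-N8 bond order of 2.22.

Where on the path does this structure lie? The two forming bonds have made 36% of their change in bond order on average, and the transition state is early. How many stages does the path need? The path runs in one stage.

Which partner gives electrons? Partner A has given up 0.15 e of charge at the transition state, and partner B has taken up 0.15 e of charge at the transition state.

Only now comes the question of height. The level is ωB97M-V/def2-TZVP//B3LYP-D3(BJ)/def2-SVP in the gas phase, the energies are given in electronic energy and a barrier is counted from the complex of the two partners, unless something else is named. The calculation then shows a barrier that comes to 20.0 kcal/mol above the complex of the two partners, in electronic energy at ωB97M-V/def2-TZVP//B3LYP-D3(BJ)/def2-SVP in the gas phase. The blind forecast of 13.5 kcal/mol for the barrier in electronic energy above the complex of the two partners at ωB97M-V/def2-TZVP//B3LYP-D3(BJ)/def2-SVP in the gas phase lies 6.5 kcal/mol under the calculated value.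

Where does the step end? The path closes with a -15.6 kcal/mol reaction energy between the minima at the two ends of the path, in electronic energy at ωB97M-V/def2-TZVP//B3LYP-D3(BJ)/def2-SVP in the gas phase.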